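`CC[C:2](C)=[N+:4]=[N-:7].C1CC1[C:1]#[CH:8]>>CC[C@:2]1(C)[N:4]=[N:7][CH:8]=[C:1]1C1CC1`

`CC[C:2](C)=[N+:4]=[N-:7].C[C:1]#[CH:8]>>CC[C@@:2]1(C)[N:4]=[N:7][CH:8]=[C:1]1C`

The two reactions shown share their class: either one, taken from left to right as drawn, is a 1,3-dipolar cycloaddition of a diazo compound to an alkyne.

In both members the left-hand side holds the same diazo compound, `CC[C:2](C)=[N+:4]=[N-:7]`, in which C2 carries an ethyl and a methyl group and is double-bonded to N4, with N4 double-bonded to the terminal N7; N4 bears a formal positive charge and N7 a formal negative one. Beside it stands a terminal alkyne with a triple bond between C1 and C8. The right-hand side of each reaction is one molecule, a five-membered ring running C2, N4, N7, C8, C1, with no formal charges. This ring has two bonds that the left-hand side lacks: C2-C1 and N7-C8. No connection between two atoms is gone, yet C2-N4 drops to a single bond and C1-C8 drops to a double bond. The one changed group sits on C1: the cyclopropyl member has a cyclopropyl group there, in `[CH:8]#[C:1]C1CC1`, and the methyl member a methyl group, in `[CH:8]#[C:1]C`. On both sides the group stands directly on an atom whose bonds change: on the left-hand side at the inner end of the triple bond, on the right-hand side at the ring carbon bonded to C2 and C8.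

Reaction energies are ranked with their signs, the more negative being the lower, and not ranked at 1.0 kcal/mol or less apart; the structures of reactants and products were optimised once, in the gas phase, and both media use them; for both members the reaction energy is taken between the separate, relaxed molecules of the two sides, right-hand side less left-hand side; only the medium changes; the reaction energies stay electronic and at B3LYP-D3(BJ)/def2-SVP. The cyclopropyl member has a reaction energy of -57.3 kcal/mol in the gas phase, the methyl member one of -56.5 kcal/mol; with a difference of 0.8 kcal/mol no lower member is named. The reaction energies in a conductor-like polarizable continuum model of acetonitrile are -58.8 kcal/mol (the cyclopropyl member) and -57.6 kcal/mol (the methyl member), so that the cyclopropyl member lies 1.2 kcal/mol lower. The difference, the methyl member's reaction energy less the cyclopropyl member's, is itself a reaction energy: that of a formal exchange, the methyl member's reaction run forwards and the cyclopropyl member's run backwards. On going from the gas phase to the conductor-like model of acetonitrile the reaction energy of the cyclopropyl member shifts by -1.5 kcal/mol, the one of the methyl member by -1.1 kcal/mol; that takes the difference from +0.8 kcal/mol to +1.2 kcal/mol: a change of 0.4 kcal/mol. Within the class (329 counted pairs from 315 reactions), by size, reaction energies shift by 1.0 kcal/mol in the median and differences change by 0.6 kcal/mol; eight in ten differences change by no more than 1.6 kcal/mol; ranking is possible in the gas phase for 261 pairs: in the conductor-like model of acetonitrile the ranking comes out the same in 227, opposite in none, too close to call in 34; the pairs counted for the class include this pair. Given a further pair from this class, the difference in the gas phase is kept as the estimate in the conductor-like model of acetonitrile, with 1.6 kcal/mol either way covering eight cases out of ten; of the 261 ranked pairs the ranking survives in 227; one reaction energy alone shifts by 1.0 kcal/mol in the median, more than the 0.6 kcal/mol of a difference but short of double; the 1.6 kcal/mol reflects how the differences scatter, not how accurate the continuum model is. For this pair the rule is off by 0.4 kcal/mol, a miss within the 1.6 kcal/mol that covers eight pairs in ten; the call is too close in the gas phase; in the conductor-like model of acetonitrile the lower reaction energy belongs to the cyclopropyl member.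

How often such an estimate holds was counted on some computed cases of the class; for further cases it may hold less often.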